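The bonds to be made and broken in `O=[C:4]=[CH:9]Br.CC(C)OC[CH:2]=[O:6]>>CC(C)OC[C@@H:2]1[C@H:9](Br)[C:4](=O)[O:6]1` lie among the labelled atoms C2, C4, O6 and C9. As drawn, from left to right, this step is a [2+2] cycloaddition of a ketene with a carbonyl compound to a beta-lactone.

Two bonds form: C9-C2 and C4-O6. No atom leaves either molecule, and every atom of the two reactants stands in the product. The ketene, `O=[C:4]=[CH:9]Br`, is bromoketene. Its central carbon, C4, carries an unlabelled oxygen by one double bond and C9 by another. C9 is the end carbon of the ketene and bears one hydrogen and one bromine. The aldehyde, `CC(C)OC[CH:2]=[O:6]`, has C2 as its carbonyl carbon and O6 as its carbonyl oxygen. C2 bears one hydrogen and a methylene group, and that methylene group is bonded to an ether oxygen that carries an isopropyl group. None of the atoms of this side chain has a label, and its bonds are drawn alike on both sides of the arrow.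

The bromine stands on C9, so the new C9-C2 bond links the bromine-bearing carbon of the ketene to the carbonyl carbon of the aldehyde. The new C4-O6 bond links the central carbon of the ketene to the aldehyde oxygen. C9-C4 drops to a single bond, and C2-O6 drops to a single bond.

The product, `CC(C)OC[C@H:2]1[O:6][C:4](=O)[C@H:9]1Br`, holds a four-membered ring of C2, C9, C4 and O6. In it C4 bears the unlabelled oxygen as a carbonyl group, C9 bears hydrogen and bromine, and C2 bears hydrogen and the ether side chain, with C2 and C9 each drawn as a stereocentre of defined configuration.

Both barriers count from the separated molecules, at B3LYP-D3(BJ)/def2-SVP in the gas phase, with geometries and harmonic frequencies of that level; in this class two molecules meet at the saddle point. Vibrations keep half a quantum each even at absolute zero: the zero-point energy; its change on the way to the saddle point goes into the barrier. In electronic energy 18.9 kcal/mol, with zero-point energy 20.6 kcal/mol: this reaction's correction comes to +1.7 kcal/mol. Four in five of 380 counted reactions of the class show a correction from +1.2 kcal/mol to +1.9 kcal/mol, median +1.6 kcal/mol. Adding 1.6 kcal/mol to the electronic barrier of each of these reactions gave the one with zero-point energy to within 0.4 kcal/mol in at least four cases in five: the margin to keep. Here: 20.5 kcal/mol by the sum, 20.6 kcal/mol by the calculation: 0.1 kcal/mol apart, inside the margin.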